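The question is which bonds change, and between which labelled atoms, in the step `C[c:7]1[n:8][cH:5][c:9](O)[n:6]1N>>C[C:7]1=[N:8][CH:5]1/[C:9](O)=[N:6]/N`. Sorted by what happens to the bonds, this step stands with steps that start from one molecule, from two public data sets, recomputed at one level, in which likewise a carbon-carbon bond forms, an aromatic carbon-nitrogen bond breaks, two aromatic carbon-nitrogen bonds become double bonds, an aromatic carbon-carbon bond becomes a single bond and an aromatic carbon-nitrogen bond becomes a single bond. In the steps of one class the same bonds change and the same ones share an atom; the members have at most 9 non-hydrogen atoms.

C7 carries a methyl group and stands between the two ring nitrogens, N6 and N8. N6 carries an amino group, and its neighbour C9 carries a hydroxyl group. C5 carries one hydrogen and lies between C9 and N8, while N8 has no substituent. These five atoms make up a five-membered ring of three carbons and two nitrogens. C7 and C5 are not bonded in the reactant, and C7-C5 forms. N6-C7 breaks, and the five-membered ring is opened at that bond. C9-C5 drops to a single bond, and C5-N8 drops to a single bond. N6-C9 rises to a double bond, and C7-N8 rises to a double bond. What is new in the product `C[C:7]1=[N:8][CH:5]1/[C:9](O)=[N:6]/N` is a three-membered ring of C7, N8 and C5, with C7 bearing the methyl group and C5 bearing its hydrogen and an open chain through C9. In that chain C9 bears the hydroxyl group, and N6 now bears C9 and the amino group.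

One level throughout, B3LYP-D3(BJ)/def2-SVP, gas phase, geometries and harmonic frequencies included; in this class one molecule passes through the saddle point; each barrier is taken from the minimum at the reactant end of the path. The zero-point energy is the vibrational energy left at absolute zero; the saddle point's share less the starting point's is added to the electronic barrier. -3.5 kcal/mol: that is the correction of this step, whose barrier is 88.0 kcal/mol in electronic energy and 84.5 kcal/mol with zero-point energy. 51 steps counted for the class: a median correction of -3.8 kcal/mol, four in five between -4.5 kcal/mol and -3.1 kcal/mol; this step's correction lies inside that range. On a further step of the class take 3.8 kcal/mol off the electronic barrier and keep a margin of 0.7 kcal/mol: that held in at least four of five counted steps. Here: 84.2 kcal/mol with the median correction, 84.5 kcal/mol by the calculation: 0.3 kcal/mol apart, inside the margin.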